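`[CuH:5]<-1(<-[CH:4](Cn2ccc(N3C[C@H](COC)OC3=O)c2)=[CH2:1]1)<-[C:3]1N(C(=C(C)N1C)C)C`

You asked which atoms actually move in this step. Start with what stays put: the oxazolidinone ring with its methoxymethyl group, the pyrrole ring that carries it, and the methylene link from the pyrrole nitrogen to C4 all appear unchanged on both sides. Here is the step.

`[CuH:5]<-1(<-[CH:4](Cn2ccc(N3C[C@H](COC)OC3=O)c2)=[CH2:1]1)<-[C:3]1N(C(=C(C)N1C)C)C>>[Cu:5]([C@@H:4]([CH3:1])Cn1ccc(N2C(=O)O[C@@H](COC)C2)c1)<-[C:3]1N(C(C)=C(N1C)C)C`

Read the starting side first. Cu5 holds H5, and it also holds the alkene side-on through C4 and C1. C1 is the terminal methylene of that alkene, and C4 carries the methylene link. At the start Cu5 holds a tetramethyl imidazolylidene carbene. That ring stays attached through C3 on both sides of the drawing, with its methyl groups in place. The step is the shift of a hydride from copper to the end carbon of a bound alkene.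

Now look across to the other side. As the drawing has it, C1-H5 forms, and Cu5-H5 and Cu5-C1 break. There C1 has become a methyl group, and C4 carries Cu5, its own hydrogen, that methyl group and the methylene link. Both energies and geometries are those of OrbMol v2, which is a neural network potential; OrbMol v2 aims to copy ωB97M-V/def2-TZVPD; a small network taught at that level on similar steps corrected both geometries and energies.

The drawing leaves some questions open. Does the other orientation of the alkene enter here? The direction of addition was set by the drawing and not found by the calculation, and the direction with Cu5 on C1 is not told here. Could a different part of the molecule react instead? No other reactive group of the molecule was tried. Which spin state applies? All three points were computed with paired spins, as a singlet.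

Now follow the moving hydrogen. How far does H5 stay on the metal as it leaves? Cu5-H5 passes from 1.56 Å in the first minimum to 1.60 Å at the saddle. How does it settle on carbon? C1-H5 moves from 1.60 Å at the saddle to 1.09 Å in the second minimum. What happens between the metal and the end carbon? In the first minimum Cu5-C1 is 1.99 Å, at the transition state 2.01 Å, in the second minimum 2.90 Å. And the alkene itself? C4-C1 is 1.39 Å in the first minimum, 1.45 Å at the saddle and 1.53 Å in the second minimum. What holds the metal at the end of the step? In the second minimum Cu5-C4 reads 1.96 Å, and Cu5-C3 moves from 1.92 Å at the saddle to 1.93 Å in the second minimum.

Last, the energies. Numbers mean gas-phase electronic energy, counted from the first minimum. The step has a barrier of 11.9 kcal/mol. The barrier comes from one initial conformer. The second minimum sits 21.3 kcal/mol below the first. Does the moving hydrogen alter this count? The electronic energies hold no zero-point energy, while a hydrogen moves in this step.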